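The forecaster thought of the boron atom as soon as the two structures came into view. Drawn with its labels, the step runs `CO[B:6](OC)[C@H:8]1[CH:9]=[CH:5][CH:7]=[C:2]1C(F)F>>CO[B:6](OC)[C@@:2]1(C(F)F)[CH:8]=[CH:9][CH:5]=[CH:7]1`. As drawn, from left to right, this step is a [1,5]-sigmatropic shift of a boryl group around a cyclopentadiene ring.

What do the drawings themselves settle? On the left, B6 carries two methoxy groups and stands on C8, and the neighbouring ring carbon C2 bears the difluoromethyl group. On the right, B6 and the difluoromethyl group share C2, and C8 has become a diene carbon. B6-C2 forms and B6-C8 breaks. C8-C9 and C7-C5 each rise to a double bond, while C2-C7 and C5-C9 each drop to a single bond. The page leaves open how high the pass is and where boron stands on it.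

What would somebody with only these drawings say? The forecaster pictured a bridged three-centre arrangement, with boron over the edge between C8 and C2 and partly bonded to both carbons. It reasoned that the empty p orbital on boron would take up electron density from the diene during the loss of the old carbon-boron bond. The forecaster argued that the two methoxy groups would donate into that orbital and weaken the bridge. That should push the barrier above those of the most fluxional boryl cyclopentadienes. The forecaster reasoned that the product would pay for placing boron on the carbon bearing the difluoromethyl group and for taking that group out of conjugation with the diene, though it was mistaken about the conjugation: the group is saturated, and at most hyperconjugated in the reactant. It judged that the bridge would be roughly symmetric with a small shift toward the product. It expected B6-C2 to be shorter than B6-C8, with both much longer than a normal carbon-boron single bond. The forecaster concluded that the transition state would be central.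

Is there one pass, or a resting place on the way? In the calculation, the path has a single stage, and the saddle point shows a single imaginary frequency of 434i cm-1.

Where does boron stand there? The optimised structures have a B6-C8 distance of 1.61 Å at the reactant end of the path and a B6-C8 distance of 1.84 Å at the transition state. The forecast of 1.93 Å for B6-C8 came out 0.09 Å too long, which counts as a hit. From the right, the new bond shows a B6-C2 distance of 1.62 Å at the product end of the path and a B6-C2 distance of 1.84 Å at the transition state. The forecast of 1.88 Å for B6-C2 came out 0.04 Å too long, which counts as a hit. And side by side? B6-C2 at the transition state, 1.84 Å, and B6-C8, 1.84 Å, are about the same.

Distances are one measure, and a second is needed: by bond order is meant the Wiberg bond order in the IAO basis, by charge the IAO charge, at B3LYP-D3(BJ)/def2-SVP. The partial bonds to boron come out at a bond order of 0.46 for B6-C2 at the transition state and a bond order of 0.46 for B6-C8. In the ring, the two bonds drawn double on the right show a bond order of 1.35 for C8-C9 and a bond order of 1.49 for C7-C5. The two drawn double on the left show a bond order of 1.26 for C2-C7 and a bond order of 1.41 for C5-C9.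

Where does that put the step? B6-C2 has covered 52% of the way to its product bond order, and B6-C8 has covered 48% of the way to its product bond order. On average the two forming and breaking bonds stand at 50% of their change in bond order. The imaginary mode adds one figure: of the stretching of the two forming and breaking bonds in the imaginary mode, B6-C2 makes up 50%. The blind forecast that the transition state would be central holds: this is a central transition state.

Has charge moved on the way to the saddle point? The computed charges give B6 with a charge of 0.50 e at the reactant end of the path and B6 with a charge of 0.50 e at the transition state. The carbon that boron leaves shows C8 with a charge of -0.27 e at the reactant end of the path and C8 with a charge of -0.20 e at the transition state. The carbon that boron reaches shows C2 with a charge of -0.04 e at the reactant end of the path and C2 with a charge of -0.12 e at the transition state.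

What remains is the height of the pass, and for that a convention must be named. Unless something else is named, an energy here is an electronic energy at ωB97M-V/def2-TZVP on geometries from B3LYP-D3(BJ)/def2-SVP in the gas phase and a barrier is counted from the reactant at its lowest located minimum. Do the two ends lie level? Between them the calculation places a reaction energy of 3.1 kcal/mol at ωB97M-V/def2-TZVP//B3LYP-D3(BJ)/def2-SVP in the gas phase, in electronic energy, between the reactant and the product, each at its lowest located minimum.

Does a surrounding medium alter the height? The barrier, counted from the reactant at its lowest located minimum, moves by 0.7 kcal/mol on the way from the gas phase into the SMD (solvation model based on density) continuum model of acetonitrile, at B3LYP-D3(BJ)/def2-SVP, in electronic energy: the two values count as about the same. The question can be put once more with another continuum. The barrier, counted from the reactant at its lowest located minimum, moves by 0.2 kcal/mol on the way from the gas phase into the SMD (solvation model based on density) continuum model of toluene, at B3LYP-D3(BJ)/def2-SVP, in electronic energy: the two values count as about the same.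

Finally, how much does the height hang on the choice of method? On the geometries optimised at B3LYP-D3(BJ)/def2-SVP, the saddle point's and those of the minima on both sides, the barrier in electronic energy above the reactant at its lowest located minimum in the gas phase comes to 20.5 kcal/mol at B3LYP-D3(BJ)/def2-SVP, 21.4 kcal/mol at B3LYP/6-31G(d), 17.8 kcal/mol at PBE0-D3(BJ)/def2-SVP, 20.3 kcal/mol at ωB97X-D/def2-SVP and 20.6 kcal/mol at ωB97M-V/def2-TZVP. The blind forecast of 19.0 kcal/mol for the barrier in electronic energy above the reactant at its lowest located minimum at ωB97M-V/def2-TZVP//B3LYP-D3(BJ)/def2-SVP in the gas phase came out 1.6 kcal/mol too low, which counts as a hit.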